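In `Fc1ccc(-c2cccc[n:7]2)cc1.C[C:8](=[O:4])[O:3][OH:1]>>Fc1ccc(-c2cccc[n+:7]2[O-:1])cc1.C[C:8]([OH:4])=[O:3]`, two bonds have to be made, N7-O1 and H1-O4, and two have to be broken, O1-H1 and O1-O3. The step drawn here, read from left to right, is an oxidation of a pyridine at nitrogen to its N-oxide by a peracid. On the left stand two molecules. One is a pyridine, a six-membered ring with N7 as its nitrogen. One of the two ring carbons bonded to N7 bears a phenyl ring, and that phenyl ring has a fluorine para to the link between the two rings. N7 carries no hydrogen, no substituent and no formal charge. The other molecule is peracetic acid: C8 bears a methyl group, is doubly bonded to O4 and singly bonded to O3, and O3 is bonded in turn to O1, which holds H1. On the right stand the oxide of the pyridine and acetic acid. O1 passes from O3 to N7, and the new N7-O1 bond is the one bond O1 has on the product side. As drawn, N7 there has a formal positive charge and O1 a formal negative charge. H1 passes from O1 to O4, where the new H1-O4 bond makes O4 the hydroxyl oxygen of acetic acid. At C8, the C8-O4 bond drops to a single bond and the O3-C8 bond rises to a double bond. O3, with C8 and O1 as its two partners on the left, is the carbonyl oxygen on the right, bonded to C8 alone. A reaction energy is the difference between the separate, relaxed molecules of the two sides; one set of geometries, optimised at B3LYP-D3(BJ)/def2-SVP, serves both levels; all energies are electronic energies in the gas phase. This step's reaction energy reads -23.6 kcal/mol at B3LYP-D3(BJ)/def2-SVP and -19.8 kcal/mol at ωB97M-V/def2-TZVP: a shift of +3.8 kcal/mol. Over 58 counted steps of this class, the shift has its median at +4.1 kcal/mol; +3.8 kcal/mol to +5.0 kcal/mol holds eight of ten; among those counted, this step lies at the lower end of that span. Given a further step of the class, its reaction energy at B3LYP-D3(BJ)/def2-SVP plus 4.1 kcal/mol stands for the one at ωB97M-V/def2-TZVP, usually to within 0.9 kcal/mol, as far as that span reaches from the median; that margin is on the change of level alone. Worked on this step, -23.6 kcal/mol plus 4.1 kcal/mol makes -19.5 kcal/mol, against -19.8 kcal/mol at ωB97M-V/def2-TZVP; the difference, 0.3 kcal/mol, is inside the margin.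

How often such an estimate holds was counted on some computed cases of the class; for further cases it may hold less often.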